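The diene `CC(=O)N[c:3]1[cH:5][cH:2][cH:6]o1` is a furan ring of five atoms. Its carbon C3, next to the ring oxygen, carries an acetamido group through nitrogen; C6, on the other side of the oxygen, carries only hydrogen, as do C2 and C5. The partner `N#C/[CH:7]=[CH:1]\C#N` is an alkene whose carbons C7 and C1 each bear one cyano group. In the product `CC(=O)N[C@@:3]12[CH:5]=[CH:2][C@@H:6](O1)[C@@H:1](C#N)[C@H:7]2C#N` the bonds C3-C7 and C6-C1 are new bonds, and the oxygen bridges C3 and C6. As drawn, C3-C5 drops to a single bond, C2-C6 drops to a single bond, C7-C1 drops to a single bond, and C5-C2 rises to a double bond. The reacting atoms form a ring of six atoms at the transition state, and the arrangement is exo.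

The forecaster reasoned that the nitrogen substituent would feed electron density into the diene. It reasoned that the cyano groups would pull density out of the alkene. This pairing was expected to bring the barrier below that of a plain furan with a plain alkene, and the forecaster expected a middling height for the exo approach. For the reaction energy, the forecaster thought that the furan would give up some stabilisation of its ring. The forecaster argued that two new sigma bonds in place of two pi bonds should still release energy.

A convention is needed at this point: what follows is electronic energy at ωB97M-V/def2-TZVP on geometries from B3LYP-D3(BJ)/def2-SVP in the gas phase wherever nothing else is named, with each barrier counted from the separated molecules. For this saddle point the calculation finds a barrier in electronic energy above the separated molecules at ωB97M-V/def2-TZVP//B3LYP-D3(BJ)/def2-SVP in the gas phase that comes to 9.3 kcal/mol. On the height of the climb, the blind forecast of 14.0 kcal/mol for the barrier in electronic energy above the separated molecules at ωB97M-V/def2-TZVP//B3LYP-D3(BJ)/def2-SVP in the gas phase came out 4.7 kcal/mol too high. The product side is reached with a -17.0 kcal/mol reaction energy in electronic energy between the separate, relaxed molecules of the two sides at ωB97M-V/def2-TZVP//B3LYP-D3(BJ)/def2-SVP in the gas phase. The blind forecast of -16.0 kcal/mol for the reaction energy in electronic energy between the separate, relaxed molecules of the two sides at ωB97M-V/def2-TZVP//B3LYP-D3(BJ)/def2-SVP in the gas phase came out 1.0 kcal/mol too high, which counts as a hit.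

The same saddle point carries other numbers once the kind of energy changes. With vibrations at rest included, going from electronic energy to electronic energy with zero-point energy at B3LYP-D3(BJ)/def2-SVP in the gas phase raises the barrier, counted from the separated molecules, by 1.3 kcal/mol. The thermal step comes next: going from electronic energy to enthalpy at B3LYP-D3(BJ)/def2-SVP in the gas phase moves the barrier, counted from the separated molecules, by 0.5 kcal/mol, which counts as about the same. The free energy is a different matter, and going from electronic energy to free energy (harmonic, 1 atm) at B3LYP-D3(BJ)/def2-SVP in the gas phase raises the barrier, counted from the separated molecules, by 15.4 kcal/mol. The computed result is a barrier in free energy (harmonic, 1 atm) above the separated molecules at ωB97M-V/def2-TZVP//B3LYP-D3(BJ)/def2-SVP in the gas phase that comes to 24.7 kcal/mol. A free energy also needs a standard state, the reference concentration or pressure assigned to every species, which for dissolved species is by convention one mole per litre. On that reference the computation yields a barrier in free energy (harmonic, 1 M) above the separated molecules at ωB97M-V/def2-TZVP//B3LYP-D3(BJ)/def2-SVP in the gas phase that comes to 22.8 kcal/mol. Treating the low modes after Grimme leaves a barrier in free energy (low modes after Grimme, 1 atm) above the separated molecules at ωB97M-V/def2-TZVP//B3LYP-D3(BJ)/def2-SVP in the gas phase that comes to 24.8 kcal/mol.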